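Student: How close can one come to the barrier and the transition-state geometry of this rearrangement from the drawn structures alone?

Tutor: Let us begin with what the forecaster could see. It had the reactant `C/[C:8](C[C@H:7](O)[CH:5]=O)=[CH:3]\N`, the product `C[C@:8]1([C@@H:3](N)[CH:5]=O)C[C@@H:7]1O`, the bonds that change, and the method. It had no energy, no length and no bond order from the calculation.

Read the structures yourself before we go on. In the reactant C7 carries a hydroxyl group and the formyl carbon C5. One methylene group links C7 to C8. C8 bears a methyl group and is doubly bonded to C3, which carries the amino group. In the product the formyl group stands on C3, and C7, C8 and the methylene carbon make a ring of three atoms. Hence C7-C8 forms, C5-C3 forms, and C7-C5 breaks. The reacting atoms C7, C8, C3 and C5 form a ring of four atoms at the transition state.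

Now the forecast. The forecaster pictured the nitrogen lone pair pushing through the double bond, so that C8 would attack C7 and displace the formyl carbon. It reasoned that this carbon would swing across to C3 as a bridging group. The forecaster mistakenly judged such a group to be a poor migrator, though formyl groups generally migrate well. It expected a costly step, since the enamine conjugation would be given up and a three-membered ring would be made. The forecaster thought the product would gain nothing over the reactant, and it concluded that the transition state should be late. For the lengths, the forecaster argued that bond making by the migrating carbon would trail bond breaking, so C5-C3 should still be long. It expected the closure of C7-C8 to be somewhat further on, since the enamine push would drive it.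

Then comes the geometry of the optimised saddle point. The ring-closing contact appears as C7-C8 measuring 2.08 Å at the transition state. On this distance, the forecast of 1.95 Å for C7-C8 was 0.13 Å too short, which counts as a hit. The bond to the migrating carbon appears as C5-C3 measuring 1.57 Å. The forecast of 2.05 Å for C5-C3 was 0.48 Å too long. The bond that the formyl carbon leaves is found as C7-C5 measuring 1.98 Å.

Lengths are one gauge and bond orders are another. A word on definitions: charges are IAO charges and bond orders are Wiberg bond orders in the IAO basis, at B3LYP-D3(BJ)/def2-SVP. By that gauge, C5-C3 stands at 89% of its change in bond order at the transition state, while C7-C8 stands at 29% of its change in bond order. For the departing bond, C7-C5 stands at 48% of its change in bond order. The guess that C5-C3 would trail the closure of C7-C8 and the breaking of C7-C5 does not hold: it leads both. Over all of them, the three forming and breaking bonds have made 55% of their change in bond order on average. As to where the saddle point lies on the path, the blind forecast that the transition state would be late does not hold: this is a central transition state.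

The energy remains. To fix the convention, what follows is electronic energy at ωB97M-V/def2-TZVP on geometries from B3LYP-D3(BJ)/def2-SVP in the gas phase wherever nothing else is named, with each barrier counted from the minimum at the reactant end of the path. The product end lies at a reaction energy of 11.5 kcal/mol in electronic energy between the minima at the two ends of the path at ωB97M-V/def2-TZVP//B3LYP-D3(BJ)/def2-SVP in the gas phase. The climb to the saddle point is a barrier in electronic energy above the minimum at the reactant end of the path at ωB97M-V/def2-TZVP//B3LYP-D3(BJ)/def2-SVP in the gas phase that comes to 62.2 kcal/mol. Set against that number, the blind forecast of 48.0 kcal/mol for the barrier in electronic energy above the minimum at the reactant end of the path at ωB97M-V/def2-TZVP//B3LYP-D3(BJ)/def2-SVP in the gas phase was 14.2 kcal/mol too low.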